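Two bonds break and one forms in `C[C:2]1=[C:7](c2ccc(Br)cc2)[CH2:1][CH:3]=[CH:4][CH2:9]1>>C[c:2]1[c:7](-c2ccc(Br)cc2)[cH:1][cH:3][cH:4][cH:9]1.[H][H]`. H1-C1 breaks. C9-H9 breaks. H1-H9 forms. The step drawn here, read from left to right, is a loss of dihydrogen from a cyclohexa-1,4-diene to an arene.

What is the reactant? It is a single six-membered carbon ring, read round as C2, C7, C1, C3, C4, C9. C7-C2 and C4-C3 are its two double bonds. C1 joins C7 to C3, and C9 joins C4 to C2; each of these two ring carbons is a methylene carbon with two hydrogens.

Where do the departing hydrogens stand? H1 is one of the two hydrogens on C1, and H9 is one of the two on C9. C1 and C9 lie three ring bonds apart, whichever way round the ring one counts, and each keeps its other hydrogen.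

What sits on the neighbouring atoms? C7, next to C1, bears a bromophenyl group, with the bromine para to the bond to C7. C2, next to C9, bears a methyl group. C3 and C4 carry one hydrogen each.

How do the ring bonds change? No ring bond breaks, and the six ring atoms stay in the same sequence. C1-C7, C1-C3, C2-C9 and C9-C4, single as drawn in the reactant, gain double-bond character. C7-C2 and C4-C3 drop from double bonds to ring bonds of the arene.

What is new in the products? The ring is now a benzene ring, with C1 and C9 each bearing a single hydrogen, and with the methyl group and the bromophenyl group on neighbouring carbons; H1 and H9 leave as one molecule of dihydrogen.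

Both barriers are electronic energies in the gas phase, counted from the reactant at its lowest located minimum, on geometries from B3LYP-D3(BJ)/def2-SVP. -2.3 kcal/mol: by so much this step's barrier moves from B3LYP/def2-SVP, 47.5 kcal/mol, to B3LYP-D3(BJ)/def2-SVP, 45.2 kcal/mol. Over 73 steps of the class, computed alike, that change has a median of -2.3 kcal/mol; its middle eight tenths run from -2.5 kcal/mol to -1.8 kcal/mol: this step lies inside that span. Add the class's median to a barrier at B3LYP/def2-SVP: in eight of ten or more of these steps the sum lay within 0.5 kcal/mol of the barrier at B3LYP-D3(BJ)/def2-SVP; on a next step of the class allow for as much. On this step itself 47.5 kcal/mol with the median added gives 45.2 kcal/mol, 0.0 kcal/mol from the 45.2 kcal/mol at B3LYP-D3(BJ)/def2-SVP: within that allowance; taken as it is, the barrier at B3LYP/def2-SVP misses that at B3LYP-D3(BJ)/def2-SVP by 2.3 kcal/mol; this step is itself among the 73 steps counted.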